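`CO[c:5]1o[cH:4][cH:7][cH:1]1.O=C[C:9](Br)=[CH2:8]`

Start with the bonds. Two new bonds are needed: C5-C8 forms and C4-C9 forms. Nothing has to break outright. The other changes are changes of order inside the two partners.

I have the furan `CO[c:5]1o[cH:4][cH:7][cH:1]1`, with a methoxy group on C5. I have the alkene `O=C[C:9](Br)=[CH2:8]`, where C9 carries the bromine and the aldehyde group and C8 is a plain methylene end. In the furan, C5-C1 drops to a single bond and C7-C4 drops to a single bond. Between them, C1-C7 rises to a double bond. In the alkene, C8-C9 drops to a single bond. That gives the bicyclic product `CO[C@:5]12[CH:1]=[CH:7][C@H:4](O1)[C@@:9](Br)(C=O)[CH2:8]2`, with the ring oxygen as a bridge between C5 and C4.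

At the saddle point the reacting atoms C5, C1, C7, C4, C9 and C8 form a ring of six atoms. Its shape is endo, and the aldehyde's carbonyl group is s-cis to the C8-C9 double bond.

The saddle point and the minima on both sides were optimised at B3LYP-D3(BJ)/def2-SVP. Every other level is a single point on those geometries. Now I need a convention for the energies: unless something else is named, an energy here is an electronic energy at B3LYP-D3(BJ)/def2-SVP in the gas phase, and a barrier is counted from the separated molecules.

How high is the barrier at the geometry's own level? What does each of the other levels make of it?

Level by level, the barrier in electronic energy above the separated molecules in the gas phase, always with the saddle point and the minima on both sides as optimised at B3LYP-D3(BJ)/def2-SVP, comes to 11.1 kcal/mol at B3LYP-D3(BJ)/def2-SVP, 20.0 kcal/mol at B3LYP/6-31G(d), 16.4 kcal/mol at M06-2X/def2-TZVP and 14.4 kcal/mol at ωB97X-D/def2-SVP.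

What about the reaction energy? At the geometry's own level I find a reaction energy in electronic energy between the separate, relaxed molecules of the two sides at B3LYP-D3(BJ)/def2-SVP in the gas phase that comes to -12.3 kcal/mol. The next level yields a reaction energy in electronic energy between the separate, relaxed molecules of the two sides at B3LYP/6-31G(d)//B3LYP-D3(BJ)/def2-SVP in the gas phase that comes to -5.3 kcal/mol. Then comes a reaction energy in electronic energy between the separate, relaxed molecules of the two sides at M06-2X/def2-TZVP//B3LYP-D3(BJ)/def2-SVP in the gas phase that comes to -12.5 kcal/mol. The fourth level has a reaction energy in electronic energy between the separate, relaxed molecules of the two sides at ωB97X-D/def2-SVP//B3LYP-D3(BJ)/def2-SVP in the gas phase that comes to -17.0 kcal/mol.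

Now the shifts of the barrier, in the same order of levels. Set against B3LYP-D3(BJ)/def2-SVP, B3LYP/6-31G(d)//B3LYP-D3(BJ)/def2-SVP raises the barrier, counted from the separated molecules, by 8.9 kcal/mol, both in electronic energy in the gas phase. Set against B3LYP-D3(BJ)/def2-SVP, M06-2X/def2-TZVP//B3LYP-D3(BJ)/def2-SVP raises the barrier, counted from the separated molecules, by 5.3 kcal/mol, both in electronic energy in the gas phase. Set against B3LYP-D3(BJ)/def2-SVP, ωB97X-D/def2-SVP//B3LYP-D3(BJ)/def2-SVP raises the barrier, counted from the separated molecules, by 3.3 kcal/mol, both in electronic energy in the gas phase.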